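`COC(OC)[C@@H:3]1[CH2:9][CH:7]=[N:2]1`

Student: My four-membered ring can open to an E-imine or to a Z-imine. How do the two paths compare?

Tutor: Let us start with what the two paths share, and read the structures atom by atom. Both begin from a ring of four atoms: C3, C9, C7 and N2. C7 and N2 are joined by a double bond, C9 is the ring's methylene carbon, and C3 carries a hydrogen and the dimethoxymethyl group. The two paths draw this ring as mirror forms at C3, `COC(OC)[C@@H:3]1[CH2:9][CH:7]=[N:2]1` for the E-imine and `COC(OC)[C@H:3]1[CH2:9][CH:7]=[N:2]1` for the Z-imine. The hand drawn is arbitrary, as either enantiomer can take either path.

Now for the bonds themselves, with one convention to settle. Bond orders are Wiberg bond orders in the IAO basis, at B3LYP-D3(BJ)/def2-SVP. Both paths change the same four bonds. C9-C3 breaks, and it is the one bond that is lost. C9-C7 rises to a double bond. N2-C3 rises to a double bond. C7-N2 drops to a single bond. Look at what is left of the ring. The atom N2 keeps both its neighbours, C3 and C7, and C9 keeps C7 as its one remaining neighbour among the ring atoms. The ring has become an open chain that runs C3, N2, C7, C9, with C9 as a methylene end.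

What separates the paths is the name of the product. Across the double bond between C3 and N2, the dimethoxymethyl group and the vinyl group stand on opposite sides in the E-imine `C=C/N=C/C(OC)OC`, and on the same side in the Z-imine `C=C/N=C\C(OC)OC`.

That leaves some open questions. How long is the breaking bond at each transition state? Where does each transition state lie between ring and chain? How high is each barrier?

Follow the E-imine path to its saddle point, where the calculation has C9-C3 measuring 2.12 Å at the E-imine transition state. Then take the other path, whose optimised structure has C9-C3 measuring 2.14 Å at the Z-imine transition state. As for the position between ring and chain, the transition state is central in both paths.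

Next come the heights. Unless something else is named, an energy here is an electronic energy at ωB97M-V/def2-TZVP on geometries from B3LYP-D3(BJ)/def2-SVP in the gas phase, and a barrier is counted from the reactant at its lowest located minimum. For the two paths, from the Z-imine path to the E-imine path the barrier in electronic energy above the reactant at its lowest located minimum at ωB97M-V/def2-TZVP//B3LYP-D3(BJ)/def2-SVP in the gas phase goes down by 4.9 kcal/mol, from 41.1 kcal/mol to 36.2 kcal/mol. As for the verdict, the E-imine path is favoured over the Z-imine path, of the paths computed.

What sets the two transition states apart? Begin with the breaking bond, placed side by side: C9-C3 at the Z-imine transition state, 2.14 Å, and that bond at the E-imine transition state, 2.12 Å, are about the same.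

And what of the two open chains, measured against the ring? Here the calculation has this: the reaction energy in electronic energy between the separate, relaxed molecules of the two sides at ωB97M-V/def2-TZVP//B3LYP-D3(BJ)/def2-SVP in the gas phase on the Z-imine path, 1.3 kcal/mol, is higher than that on the E-imine path, -2.9 kcal/mol.

One last question concerns the geometry's own level: how do the two barriers stand there? At that level, the barrier in electronic energy above the reactant at its lowest located minimum at B3LYP-D3(BJ)/def2-SVP in the gas phase on the Z-imine path, 38.8 kcal/mol, is higher than that on the E-imine path, 33.8 kcal/mol.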